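Notes to self. Bonds to make and break in `N[N:4]([N:1]=[O:2])[CH3:9]>>N/[N:4]=[N:1]/[O:2][CH3:9]`: C9-O2 has to form and C9-N4 has to break. Those are the two bonds that appear and vanish outright.

Reading the left side: N4 carries three groups, namely the amino group, the methyl carbon C9 and N1, and N1 is double-bonded to O2. Reading the right side: N4 keeps its amino group, N4 and N1 share a double bond, N1 and O2 share a single bond, and C9 sits on O2. So N4-N1 rises to a double bond and N1-O2 drops to a single bond. The methyl carbon goes from one end of the chain N4, N1, O2 to the other end, and C9 is bonded to N1 on neither side. Same atoms on both sides, no formal charges: one molecule in, one molecule out.

Neither drawn structure holds a ring. The transition state does: in the calculation the reacting atoms form a ring of four atoms.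

Open points. Where on the path does the transition state lie? How high is the barrier? Do C9-N4 and C9-O2 change together, or one after the other? And where does the product end stand in energy against the reactant end?

Conventions, for later: what follows is electronic energy at B3LYP-D3(BJ)/def2-SVP in the gas phase wherever nothing else is named, with each barrier counted from the minimum at the reactant end of the path. Also, the bond orders are of Wiberg's kind, in the IAO basis.

Now walk the path from the reactant end. The thing to watch in the molecule is C9 and its two distances, one to N4 and one to O2, each with its bond order beside it. At 3% of the stretch of the path in which the bonds change the electronic energy at B3LYP-D3(BJ)/def2-SVP in the gas phase is 19.2 kcal/mol above the minimum at the reactant end of the path, with C9-O2 at 2.37 Å (bond order 0.04), C9-N4 at 1.67 Å (0.88).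

Next stop is the top of the profile, with the same two distances and the same two bond orders to read off. At 51% of that stretch the energy is 54.9 kcal/mol, with C9-O2 at 2.12 Å (bond order 0.40), C9-N4 at 2.15 Å (0.41). At 51% of that stretch the path is not yet at its end: the energy there lies 53.6 kcal/mol above the minimum at the product end of the path. The calculation finds a reaction energy in electronic energy between the minima at the two ends of the path at B3LYP-D3(BJ)/def2-SVP in the gas phase that comes to 1.3 kcal/mol.

Where is the transition state itself? The transition state lies at 52% of the stretch of the path in which the bonds change, and judged by how far the bond changes have come, the transition state is central.

How high is the barrier, then? The climb comes out as a 54.9 kcal/mol barrier in electronic energy above the minimum at the reactant end of the path at B3LYP-D3(BJ)/def2-SVP in the gas phase. Beside it stands a 59.0 kcal/mol barrier in electronic energy above the minimum at the reactant end of the path at ωB97M-V/def2-TZVP//B3LYP-D3(BJ)/def2-SVP in the gas phase.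

Back to the two bonds at C9. Which of them has come further at the transition state? C9-N4 is further along than C9-O2 at the transition state. And where does each one pass the midpoint of its change? C9-N4 reaches half of its change at 43% of the stretch of the path in which the bonds change, and C9-O2 reaches half of its change at 57% of that stretch. How many stages does the path have? Along the path the bonds change in one stage.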